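`COC(OC)[C:4](=[CH2:2])[CH2:5][S@@:1](C)=[O:8]`

One bond has to be made, C2-O8, and one has to be broken, C5-S1, in `COC(OC)[C:4](=[CH2:2])[CH2:5][S@@:1](C)=[O:8]>>COC(OC)[C:4]([CH2:2][O:8][S:1]C)=[CH2:5]`.

The step drawn here, read from left to right, is a [2,3]-sigmatropic rearrangement of an allylic sulfoxide or selenoxide (the Mislow-Evans type).

On the left stands the allylic sulfoxide `[CH2:2]=[C:4]([CH2:5][S@@:1](C)=[O:8])C(OC)OC`. Its sulfur, S1, carries a methyl group and a double bond to O8, and it is tied to the carbon chain through the methylene carbon C5. C5 is joined to the alkene carbon C4, whose double bond runs to the terminal methylene carbon C2. C4 also bears a dimethoxymethyl group, an acetal carbon with two methoxy groups on it. On the right stands the sulfenate ester `[CH2:5]=[C:4]([CH2:2][O:8][S:1]C)C(OC)OC`, in which O8 links the methylene carbon C2 to S1, and S1 bears the methyl group. S1-O8 drops to a single bond. C2-C4 drops to a single bond as well, and C4-C5 rises to a double bond, which makes C5 the terminal methylene carbon of the product. C2 and C5 each carry two hydrogens on both sides of the arrow. S1 is drawn with a defined configuration in the sulfoxide, and the ester carries no such mark at sulfur. The five atoms C2, C4, C5, S1 and O8 make up the ring at the transition state.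

The geometries come from B3LYP-D3(BJ)/def2-SVP and stay the same at both levels; electronic energies in the gas phase are used throughout; each reaction energy is taken between the reactant and the product, each at its lowest located minimum. The reaction energy of this step is -7.2 kcal/mol at B3LYP-D3(BJ)/def2-SVP, 0.7 kcal/mol at ωB97M-V/def2-TZVP; that is a shift of +7.9 kcal/mol; the two levels give the reaction energy opposite signs. Within the class, over 139 counted steps, shifts run from +2.1 kcal/mol to +10.7 kcal/mol in eight cases of ten, with a median of +8.8 kcal/mol; this step is among those counted and lies inside that span. Given a further step of the class, the estimate of the reaction energy at ωB97M-V/def2-TZVP is the value at B3LYP-D3(BJ)/def2-SVP plus 8.8 kcal/mol, give or take 6.7 kcal/mol, that span's farthest reach from its median; such a margin covers the move from one level to the other and says nothing of the error left at the second. Worked on this step, -7.2 kcal/mol plus 8.8 kcal/mol makes 1.6 kcal/mol; at ωB97M-V/def2-TZVP the calculation gives 0.7 kcal/mol; the two values lie 0.9 kcal/mol apart, inside the margin.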